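`[H]/N=[C:2](\N)[CH2:7][N:1]=[O:9]`

Student: One molecule, two rearrangements: which bonds change in each, and how high is each barrier?

Tutor: Let us begin with the groups as drawn in `[H]/N=[C:2](/C[N:1]=[O:9])[NH2:5]`. The nitroso group, N1 doubly bonded to O9, sits on a methylene carbon. That same methylene carbon carries C2, and C2 bears the amino nitrogen N5 and an imine nitrogen. The labels of channel 1 call the methylene carbon C7.

Channel 2 is drawn as `[H]/N=[C:2](/C[N:1]=[O:9])[NH2:5]>>[H]/N=[C:2]1/C[N:1]([NH2:5])[O:9]1`. N5-N1 and C2-O9 form, and C2-N5 breaks. N1-O9 drops to a single bond. The drawn product holds a four-membered ring, with an amino group on its ring nitrogen and an exocyclic imine.

Channel 1 is drawn as `[H]/N=[C:2](\N)[CH2:7][N:1]=[O:9]>>[H]/N=[C:2](\N)[N+:1]([O-:9])=[CH2:7]`. C2-N1 forms and C7-C2 breaks. N1-O9 drops to a single bond here too, and C7-N1 rises to a double bond. The product carries a positive formal charge on N1 and a negative one on O9.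

The two saddle points differ in shape. In channel 2 the reacting atoms form a ring of four atoms. In channel 1 three of the four labelled atoms form a ring, and a changing bond lies outside it.

Before any number, here is what a forecaster made of the structures alone. The forecaster pictured C2 bridging C7 and N1 at the saddle point of channel 1. It thought that the two nitrogens on C2 would let this carbon hold a partial positive charge in the bridge. The forecaster reasoned that the bridge would hold down the cost of breaking the carbon-carbon bond. It expected the product of channel 1 to be stable and conjugated. For channel 2 the forecaster expected a distorted saddle point with poor overlap for the transfer of nitrogen. It thought that the weak nitrogen-oxygen and nitrogen-nitrogen bonds of the ring would add to the cost. The forecaster judged that channel 1 would have the lower barrier, and it also guessed the width of the gap.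

Energies are given in electronic energy at B3LYP-D3/TZVP in the gas phase, unless something else is named, and a barrier is counted from the reactant as the data set optimised it on its own. The energies are the RGD1 data set's own, at B3LYP-D3/TZVP; the set assigned each saddle point to its reaction with a trained classifier and reports no path followed from any of them at a DFT level; bond orders and charges are ours, at B3LYP-D3(BJ)/def2-SVP on the data set's geometries. The blind forecast that channel 1 would have the lower barrier holds: the barrier in electronic energy at B3LYP-D3/TZVP in the gas phase (above the reactant as the data set optimised it on its own) on channel 2, 77.4 kcal/mol, is higher than that on channel 1, 49.9 kcal/mol. Side by side, channel 1 has the lower barrier of the two channels told here, and the barrier in electronic energy at B3LYP-D3/TZVP in the gas phase (above the reactant as the data set optimised it on its own) of channel 2 lies 27.5 kcal/mol above that of channel 1. On the size of that difference, the blind forecast of 22.0 kcal/mol for the gap by which channel 1 would lie below the other, both barriers taken in electronic energy at B3LYP-D3/TZVP in the gas phase (above the reactant as the data set optimised it on its own), came out 5.5 kcal/mol too small.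

Now the two products. The reaction energy in electronic energy at B3LYP-D3/TZVP in the gas phase (between the molecules of the two sides, each as the data set optimised it on its own) on channel 2, 16.3 kcal/mol, is higher than that on channel 1, -7.2 kcal/mol.

Next come the saddle points themselves. The charges are IAO charges and the bond orders are of Wiberg's kind, in the IAO basis, at B3LYP-D3(BJ)/def2-SVP on the data set's geometries. The transition state is central in both channels. In channel 2 three bonds count here: N5-N1, C2-O9 and C2-N5. On average the three forming and breaking bonds stand at 56% of their change in bond order at the transition state of channel 2. In channel 1 two bonds count: C2-N1 and C7-C2. On average the two forming and breaking bonds stand at 54% of their change in bond order at the transition state of channel 1. On how even that progress is across the bonds of each channel, the synchronicity at the transition state of channel 1, 0.91, is larger than that at the transition state of channel 2, 0.73.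

How do the three bonds of channel 2 stand against one another at the saddle point? At the transition state of channel 2, N5-N1 is further along than C2-N5, and at the transition state of channel 2, C2-N5 is further along than C2-O9.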